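In `[H]/[N:3]=[C:5](\C=O)C[C:2](=C)[CH2:6][OH:7]>>[O:7]=[CH2:6].C=[C:2]1C[C:5]1(C=O)[NH2:3]`, the bonds to be made are C5-C2 and N3-H7, and the bonds to be broken are C6-C2 and O7-H7. By its class are meant the steps of two public data sets, computed anew, that share its pattern of bonds formed, broken and changed in order between the same elements. The reactant `[H]/[N:3]=[C:5](\C=O)C[C:2](=C)[CH2:6][OH:7]` is one open chain that carries an imine, an aldehyde and an allylic alcohol, and it has no formal charge. The imine nitrogen N3 bears one hydrogen and is doubly bonded to C5. C5 has two other neighbours: the carbon of a formyl group, and a methylene carbon that links it to C2. C2 is an alkene carbon, with three neighbours of its own: a terminal methylene carbon joined through a double bond, the linking methylene carbon, and C6. C6 is a methylene carbon bearing the hydroxyl oxygen O7, and O7 bears H7. The reaction takes this one molecule to two. The C6-C2 bond breaks and the new C5-C2 bond forms, so C2 exchanges C6 for C5 as a neighbour. The O7-H7 bond breaks and H7 goes to N3, where the new N3-H7 bond forms. C6-O7 rises to a double bond, and C5-N3 drops to a single bond. At the saddle point the reacting atoms N3, C5, C2, C6, O7 and H7 form a ring of six atoms. C6 and O7 depart as formaldehyde, `[CH2:6]=[O:7]`, with the two hydrogens of C6 still in place. The other product, `C=[C:2]1C[C:5]1([NH2:3])C=O`, is a methylenecyclopropane: its new three-membered ring holds C2, C5 and the linking methylene carbon, C2 keeps its terminal double bond, and C5 now bears the formyl group and an amino group, whose nitrogen is N3.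
Gas phase, electronic energies, barriers from the minimum at the reactant end of the path; the geometries come from B3LYP-D3(BJ)/def2-SVP. -0.7 kcal/mol: by so much this step's barrier moves from B3LYP/def2-SVP, 65.5 kcal/mol, to B3LYP-D3(BJ)/def2-SVP, 64.8 kcal/mol. Of its class 31 steps are computed alike: for them that move has a median of -0.7 kcal/mol, and eight of ten lie between -1.4 kcal/mol and +0.1 kcal/mol: this step lies inside that span. The barrier at B3LYP/def2-SVP with the class's median added came within 0.8 kcal/mol of the barrier at B3LYP-D3(BJ)/def2-SVP in eight of ten or more of these steps: allow for as much on a next step of the class. On this step itself 65.5 kcal/mol with the median added gives 64.8 kcal/mol, 0.0 kcal/mol from the 64.8 kcal/mol at B3LYP-D3(BJ)/def2-SVP: within that allowance; taken as it is, the barrier at B3LYP/def2-SVP misses that at B3LYP-D3(BJ)/def2-SVP by 0.7 kcal/mol; this step is one of the 31 steps counted. This step's barrier is better taken from ωB97M-V/def2-TZVP, which on the same geometries gives 73.0 kcal/mol.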